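`COC(OC)[c:7]1[n:6][n:5](C2CC2)[c:4](=O)[o:9]1`

A dimethoxymethyl group sits on C7 and a cyclopropyl group sits on N5. C4 carries a doubly bonded oxygen and stands between N5 and O9, while N6 links C7 to N5. The ring of the reactant has five members.

The step as drawn is `COC(OC)[c:7]1[n:6][n:5](C2CC2)[c:4](=O)[o:9]1>>COC(OC)[C:7]#[N+:6][N-:5]C1CC1.O=[C:4]=[O:9]`. Two bonds break, C7-O9 and N5-C4. On the right of the arrow, C7 and N6 are drawn with a triple bond, N6 carries a positive charge and N5 a negative one, and C4 leaves with O9 in carbon dioxide.

The step drawn here, read from left to right, is a loss of carbon dioxide from a 1,3,4-oxadiazol-2(3H)-one to a nitrile imine.

From the structures one would expect the two breaking bonds to behave differently. The forecaster reasoned that the dimethoxymethyl group would not strongly stabilise a developing cation at C7. It argued that N5 with its lone pair and cyclopropyl group would readily accept charge as N5-C4 loosens. One would then expect N5-C4 to lengthen ahead of C7-O9. The forecaster pictured a path in two stages, and it expected the cleavage of N5-C4 to come first and that of C7-O9 second. It judged that the transition state would be late, with one bond largely broken and the other still intact. The forecaster argued that loss of the ring and formation of a high-energy dipole would raise the barrier, and it guessed a value.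

Unless the sentence names something else, read every energy as electronic energy at B3LYP-D3(BJ)/def2-SVP in the gas phase and every barrier as measured from the minimum at the reactant end of the path. Bond orders are Wiberg bond orders in the IAO basis.

Along the path, the two bonds to watch are C7-O9 and N5-C4. At 26% of the stretch of the path in which the bonds change, the electronic energy at B3LYP-D3(BJ)/def2-SVP in the gas phase is 44.9 kcal/mol above the minimum at the reactant end of the path, with C7-O9 at 1.93 Å (bond order 0.58), N5-C4 at 1.49 Å (0.89).

Where does the transition state lie? The transition state is reached at 50% of the stretch of the path in which the bonds change. The blind forecast that the transition state would be late holds: judged by how far the bond changes have come at the transition state, 67% on average (under 40% early, over 60% late), the transition state is late; the per cent of the stretch says where it lies on the way, which is another measure.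

Do C7-O9 and N5-C4 change together, or one after the other? The blind forecast that N5-C4 would change before C7-O9 along the path does not hold: along the path C7-O9 changes before N5-C4. C7-O9 reaches half of its change at 28% of the stretch of the path in which the bonds change, and N5-C4 reaches half of its change at 51% of that stretch. At the transition state, N5-C4 is less advanced than C7-O9.

On the shape of the path, the blind forecast that the path would run in two stages does not hold: along the path the bonds change in one stage.

How high is the climb? The calculation gives a 62.2 kcal/mol barrier in electronic energy above the minimum at the reactant end of the path at ωB97M-V/def2-TZVP//B3LYP-D3(BJ)/def2-SVP in the gas phase. The path itself carries a 56.1 kcal/mol barrier in electronic energy above the minimum at the reactant end of the path at B3LYP-D3(BJ)/def2-SVP in the gas phase. The blind forecast of 36.0 kcal/mol for the barrier in electronic energy above the minimum at the reactant end of the path at B3LYP-D3(BJ)/def2-SVP in the gas phase came out 20.1 kcal/mol too low.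

Once more the eye goes to C7-O9 and N5-C4. At 97% of the stretch of the path in which the bonds change, the electronic energy at B3LYP-D3(BJ)/def2-SVP in the gas phase is 46.8 kcal/mol above the minimum at the reactant end of the path, with C7-O9 at 2.92 Å (bond order 0.01), N5-C4 at 2.25 Å (0.12). From the point at 97% of that stretch the energy has 11.7 kcal/mol yet to fall to the minimum at the product end of the path. The step comes with a 35.1 kcal/mol reaction energy in electronic energy between the minima at the two ends of the path at B3LYP-D3(BJ)/def2-SVP in the gas phase.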